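Which bonds have to be made and broken in `COC(=O)[C:6](/[CH:7]=[N:8]/c1cc(F)cc(F)c1)=[N+:9]=[N-:4]>>COC(=O)[c:6]1[cH:7][n:8](-c2cc(F)cc(F)c2)[n:4][n:9]1`? You have one bond to make, N8-N4, and as drawn you have no bond to break outright. The step drawn here, read from left to right, is a ring closure of an alpha-diazoimine to a 1,2,3-triazole.

What are you looking at on the left? It is an open-chain molecule whose one ring is a phenyl ring on the far end. C6 carries the diazo unit, which runs from N9 out to the terminal N4, and the drawing puts a formal plus charge on N9 and a formal minus charge on N4. C6 also bears a methyl ester group, and its third partner is C7. C7 holds one hydrogen and is double-bonded to N8, the imine nitrogen. N8 bears that phenyl ring, which has fluorine atoms at both meta positions.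

And on the right? You now have a triazole, a five-membered ring made up of C6, C7, N8, N4 and N9. The new bond gives N8 the terminal nitrogen of the diazo unit as a neighbour, and that is what closes the ring. N4 stands between N8 and N9, and N9 is bonded to C6.

What else changes when you write this ring with localised double bonds? C7-C6 rises to a double bond. N8-C7 drops to a single bond, and so does C6-N9. What about the formal charges? The triazole is drawn with none.

A reaction energy is the difference between the reactant and the product, each at its lowest located minimum; the geometries come from B3LYP-D3(BJ)/def2-SVP and stay the same at both levels; the comparison is of electronic energies in the gas phase. For this step the calculation gives a reaction energy of -12.4 kcal/mol at B3LYP-D3(BJ)/def2-SVP and of -16.8 kcal/mol at ωB97M-V/def2-TZVP; the shift is -4.4 kcal/mol. Over 92 counted steps of this class, the shift has its median at -4.5 kcal/mol; -5.7 kcal/mol to -3.9 kcal/mol holds eight of ten; this step is among those counted and lies inside that span. For a further step of this class, its reaction energy at B3LYP-D3(BJ)/def2-SVP less 4.5 kcal/mol stands for the one at ωB97M-V/def2-TZVP; the margin is 1.2 kcal/mol, that span's farthest reach from its median; the margin is on the shift between the two levels alone, not on how accurate either level is. Applied to this step, the rule turns -12.4 kcal/mol into -16.9 kcal/mol (less 4.5 kcal/mol), against -16.8 kcal/mol at ωB97M-V/def2-TZVP, 0.1 kcal/mol away, inside the margin.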